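`O=[C:5]=[C:2](F)F.C[C:9]#[C:6]C(F)(F)F`

Exam question: for this one step, how high is the barrier at each level of theory on a single set of structures, and how far does each level stand from the geometry's own level?

In the ketene, C5 carries the oxygen and C2 carries two fluorine atoms. In the alkyne, C9 carries a methyl group and C6 carries a trifluoromethyl group. Written with labels on the reacting atoms, the step is `O=[C:5]=[C:2](F)F.C[C:9]#[C:6]C(F)(F)F>>C[C:9]1=[C:6](C(F)(F)F)[C:2](F)(F)[C:5]1=O`. As drawn, from left to right, this step is a [2+2] cycloaddition of a ketene with an alkyne to a cyclobutenone.

Two bonds form, C2-C6 and C5-C9. The carbon with the fluorine atoms joins the carbon with the trifluoromethyl group, and the carbon with the oxygen joins the carbon with the methyl group. C2, C5, C6 and C9 then make up a four-membered ring. C2-C5 drops to a single bond. C9-C6 is a triple bond in the alkyne and a double bond in the ring. The oxygen stays on C5 as a carbonyl group, and both fluorine atoms stay on C2.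

How high is the barrier to this change, and how much does its value depend on the level? The saddle point and the minima on both sides were optimised at B3LYP-D3(BJ)/def2-SVP, and every other level here is a single point on those structures. Here the level is B3LYP-D3(BJ)/def2-SVP in the gas phase, energies are told in electronic energy and a barrier is measured from the separated molecules, save where something else is named.

The step has a barrier of 7.0 kcal/mol above the separated molecules, in electronic energy at B3LYP-D3(BJ)/def2-SVP in the gas phase. For the same saddle point, the calculation also yields a barrier of 4.9 kcal/mol above the separated molecules, in electronic energy at PBE0-D3(BJ)/def2-SVP//B3LYP-D3(BJ)/def2-SVP in the gas phase. Next comes a barrier of 8.5 kcal/mol above the separated molecules, in electronic energy at M06-2X/6-31G(d)//B3LYP-D3(BJ)/def2-SVP in the gas phase. The remaining level brings a barrier of 12.8 kcal/mol above the separated molecules, in electronic energy at ωB97X-D/def2-TZVP//B3LYP-D3(BJ)/def2-SVP in the gas phase.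

How far apart do the two sides of the reaction lie at each level? The step as a whole has a reaction energy that comes to -73.0 kcal/mol between the separate, relaxed molecules of the two sides, in electronic energy at B3LYP-D3(BJ)/def2-SVP in the gas phase. Beside it stands a reaction energy that comes to -82.2 kcal/mol between the separate, relaxed molecules of the two sides, in electronic energy at PBE0-D3(BJ)/def2-SVP//B3LYP-D3(BJ)/def2-SVP in the gas phase. Next comes a reaction energy that comes to -75.7 kcal/mol between the separate, relaxed molecules of the two sides, in electronic energy at M06-2X/6-31G(d)//B3LYP-D3(BJ)/def2-SVP in the gas phase. The remaining level brings a reaction energy that comes to -72.8 kcal/mol between the separate, relaxed molecules of the two sides, in electronic energy at ωB97X-D/def2-TZVP//B3LYP-D3(BJ)/def2-SVP in the gas phase.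

What separates each barrier from the one at the geometry's own level? Taking the levels in the same sequence, set against B3LYP-D3(BJ)/def2-SVP, PBE0-D3(BJ)/def2-SVP//B3LYP-D3(BJ)/def2-SVP lowers the barrier, counted from the separated molecules, by 2.1 kcal/mol; both barriers are in electronic energy in the gas phase. Next, set against B3LYP-D3(BJ)/def2-SVP, M06-2X/6-31G(d)//B3LYP-D3(BJ)/def2-SVP raises the barrier, counted from the separated molecules, by 1.5 kcal/mol; both barriers are in electronic energy in the gas phase. Finally, set against B3LYP-D3(BJ)/def2-SVP, ωB97X-D/def2-TZVP//B3LYP-D3(BJ)/def2-SVP raises the barrier, counted from the separated molecules, by 5.8 kcal/mol; both barriers are in electronic energy in the gas phase.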